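Which bonds have to be made and broken, atom by atom, in `CC(C)(C)[N+:8](=[CH2:4])[O-:9].N#CC[C:1]#[CH:6]>>CC(C)(C)[N:8]1[CH2:4][C:1](CC#N)=[CH:6][O:9]1`? As drawn, from left to right, this step is a 1,3-dipolar cycloaddition of a nitrone to an alkyne.

What sits at the reacting atoms? In the nitrone, C4 is a methylene carbon double-bonded to N8. N8 bears a formal positive charge and a tert-butyl group, and O9, singly bonded to N8, bears a formal negative charge. In the alkyne, the triple bond joins C1 and C6. C6 is the terminal carbon and carries one hydrogen, while C1 carries a cyanomethyl group, whose cyano group lies one carbon away from C1.

Which bonds change? C4-C1 forms, joining the methylene end of the nitrone to the substituted alkyne carbon. O9-C6 forms, joining the oxygen to the terminal alkyne carbon. No bond breaks as drawn. C4-N8 drops to a single bond, and C1-C6 is a double bond in the product.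

What does the drawing give at the end? The product is an uncharged five-membered ring of N8, C4, C1, C6 and O9.

The structures are the gas-phase ones throughout, and a solvent model is laid on them in single-point calculations; the zero of every barrier is the separated molecules; all barriers rest on electronic energies from B3LYP-D3(BJ)/def2-SVP. This step's barrier stands at 5.3 kcal/mol in the gas phase and at 10.1 kcal/mol in a conductor-like polarizable continuum model of acetonitrile, and the shift is +4.8 kcal/mol. In the class as counted, 473 steps, the same change of medium shifts the barrier by +3.8 kcal/mol in the median, and by +2.3 kcal/mol to +5.1 kcal/mol in eight of ten; this step, itself counted, lies within that span. If a further step of this class is in question, the estimate of the barrier in the conductor-like model of acetonitrile is the value in the gas phase plus 3.8 kcal/mol, in most cases within 1.5 kcal/mol, the span's greatest distance from the median; such a margin leaves the continuum model's own error aside. For the step at hand, 5.3 kcal/mol plus 3.8 kcal/mol gives 9.1 kcal/mol; the calculation in the conductor-like model of acetonitrile gives 10.1 kcal/mol, so that 1.0 kcal/mol lies between the two, inside the margin; with nothing added the gap would be 4.8 kcal/mol.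

How often such an estimate holds was counted on some computed cases of the class; for further cases it may hold less often.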